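The reactant end of the path holds two separate molecules. The step as drawn is `Cl[C:6]#[N+:9][O-:7].C[C:5](c1ccc(OC(F)(F)F)cc1)=[S:3]>>C[C@:5]1(c2ccc(OC(F)(F)F)cc2)[O:7][N:9]=[C:6](Cl)[S:3]1`. As drawn, from left to right, this step is a 1,3-dipolar cycloaddition of a nitrile oxide to a thiocarbonyl group.

In the nitrile oxide, C6 carries a chlorine atom and is joined by a triple bond to N9. N9 bears a positive formal charge and is joined by a single bond to O7, which bears a negative formal charge. In the molecule with the thiocarbonyl group, C5 carries a methyl group and a benzene ring, and a double bond joins it to S3. The benzene ring carries a trifluoromethoxy group opposite its link to C5.

Each new bond joins an atom of the nitrile oxide to an atom of the other molecule. Two bonds form, C6-S3 and O7-C5. S3-C5 drops to a single bond. C6-N9 is drawn triple on the left and double on the right, and O7-N9 is drawn single on both sides. The product holds a five-membered ring, made up of C5, O7, N9, C6 and S3 in that sequence. In it, C6 keeps its chlorine atom, C5 keeps its methyl group and benzene ring, and N9 and O7 carry formal charges of zero.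

Two conventions are needed to follow the path. Energies are given in electronic energy at B3LYP-D3(BJ)/def2-SVP in the gas phase, unless something else is named, and a barrier is counted from the complex of the two partners. Bond orders are Wiberg bond orders in the IAO basis and charges are IAO charges. The atoms to watch are S3 and C6, then O7 and C5. 2% into the stretch of the path in which the bonds change, the electronic energy at B3LYP-D3(BJ)/def2-SVP in the gas phase stands at 4.7 kcal/mol above the complex of the two partners; C6-S3 is 2.78 Å long (bond order 0.07), O7-C5 is 2.76 Å long (0.05).

Where does the transition state lie? The transition state lies at 23% of the stretch of the path in which the bonds change.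

How high does it stand? In the calculation the climb comes out as a 6.7 kcal/mol barrier in electronic energy above the complex of the two partners at B3LYP-D3(BJ)/def2-SVP in the gas phase. Beside it stands a 9.1 kcal/mol barrier in electronic energy above the complex of the two partners at ωB97M-V/def2-TZVP//B3LYP-D3(BJ)/def2-SVP in the gas phase.

How far have the two forming bonds come at that point? The two forming bonds have made 19% of their change in bond order at the transition state, on average: by that measure (under 40% early, over 60% late) it is early; where it lies on the way, in per cent of the stretch, is another measure.

Do C6-S3 and O7-C5 change together or one after the other? Along the path C6-S3 changes before O7-C5. In numbers, C6-S3 is half changed at 42% of the stretch of the path in which the bonds change, and O7-C5 is half changed at 63% of that stretch. The path runs in one stage.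

Look once more at the two new bonds, C6-S3 and O7-C5. 97% into the stretch of the path in which the bonds change, the electronic energy at B3LYP-D3(BJ)/def2-SVP in the gas phase stands at 29.6 kcal/mol below the complex of the two partners; C6-S3 is 1.80 Å long (bond order 1.00), O7-C5 is 1.51 Å long (0.86). At 97% of that stretch the path is not yet at its end: the energy there lies 6.0 kcal/mol above the minimum at the product end of the path. The calculation gives a reaction energy in electronic energy between the minima at the two ends of the path at B3LYP-D3(BJ)/def2-SVP in the gas phase that comes to -35.6 kcal/mol. On the same geometries the more reliable ωB97M-V/def2-TZVP gives this step a reaction energy of -48.0 kcal/mol.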